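Start with the drawings. The ylide `[CH2-:3]/[N+:1](C)=[CH:7]/C` has a methyl group on C7, a bare methylene end at C3, and N1 between them with its own methyl group. In the (methoxycarbonyl)methyl member its partner is the alkyne `[CH:4]#[C:6]CCC(=O)OC`. Here C4 is the alkyne end with its hydrogen, and C6 bears a chain of two methylene groups ending in the ester group. The reaction as drawn is `C/[N+:1]([CH2-:3])=[CH:7]\C.COC(=O)CC[C:6]#[CH:4]>>COC(=O)CC[C:6]1=[CH:4][CH2:3][N:1](C)[C@@H:7]1C`. C7-C6 and C3-C4 form, C7-N1 drops to a single bond, C4-C6 drops to a double bond, and a ring of five atoms closes.

The change lies in the alkyne, and the oxazol-2-yl member uses `[CH:4]#[C:6]Cc1ncco1`. C6 still bears a methylene group. On that methylene, an oxazol-2-yl ring stands in place of the (methoxycarbonyl)methyl group. The varied group therefore sits one carbon away from C6, on no atom that gains a bond. C3, C4, C7 and N1 carry the same groups in both drawings.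

The forecaster expected the oxazole ring to pull on the triple bond from one saturated carbon away. The ester group should pull more weakly from one carbon farther off. That should give the oxazol-2-yl member a slightly lower barrier. The forecaster also reasoned that the flexible ester chain might fold back toward the cationic nitrogen region of the ylide and offset part of that advantage. The forecaster concluded that the two barriers would lie very close together and that the oxazole member would be marginally lower.

The setting, unless another is named: electronic energy, ωB97M-V/def2-TZVP//B3LYP-D3(BJ)/def2-SVP, the gas phase, with a barrier measured from the separated molecules. The blind forecast that the two barriers would come out about the same does not hold: the barrier in electronic energy above the separated molecules at ωB97M-V/def2-TZVP//B3LYP-D3(BJ)/def2-SVP in the gas phase for the (methoxycarbonyl)methyl member, -2.5 kcal/mol, is higher than that for the oxazol-2-yl member, -3.9 kcal/mol. On the size of the gap, the blind forecast of 0.6 kcal/mol for the gap between the two barriers in electronic energy above the separated molecules at ωB97M-V/def2-TZVP//B3LYP-D3(BJ)/def2-SVP in the gas phase came out 0.8 kcal/mol too small. In the calculation, the barrier in electronic energy above the separated molecules at ωB97M-V/def2-TZVP//B3LYP-D3(BJ)/def2-SVP in the gas phase of the oxazol-2-yl member lies 1.4 kcal/mol below that of the (methoxycarbonyl)methyl member.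

Now the transition states. The chain stands on C6. The bond to ask about next is C7-C6, then C3-C4. C7-C6 at the transition state of the (methoxycarbonyl)methyl member, 2.60 Å, is longer than C3-C4, 2.53 Å. Turning to the oxazol-2-yl member, C3-C4 at the transition state of the oxazol-2-yl member, 2.54 Å, is shorter than C7-C6, 2.61 Å.

The bond orders are of Wiberg's kind, in the IAO basis, at B3LYP-D3(BJ)/def2-SVP. As for progress, C3-C4 and C7-C6 are about equally far along at the transition state of the (methoxycarbonyl)methyl member. In the second member, C3-C4 and C7-C6 are about equally far along at the transition state of the oxazol-2-yl member. Across the pair, the two members are about the same in the C7-C6 distance, the C3-C4 distance, the mean share of their change in bond order that the two forming bonds have made and the synchronicity, all at the transition state. On the place along the path, the transition state is early in both members.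

Where the step ends, the reaction energy in electronic energy between the separate, relaxed molecules of the two sides at ωB97M-V/def2-TZVP//B3LYP-D3(BJ)/def2-SVP in the gas phase for the (methoxycarbonyl)methyl member, -91.8 kcal/mol, is higher than that for the oxazol-2-yl member, -93.6 kcal/mol. Back at the barriers, the barrier in electronic energy above the separated molecules at B3LYP-D3(BJ)/def2-SVP in the gas phase for the (methoxycarbonyl)methyl member, -5.6 kcal/mol, is higher than that for the oxazol-2-yl member, -7.0 kcal/mol.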